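Read the structures of `[CH:4]#[N+:9][NH-:2].Fc1ccc([CH:1]=[O:3])cc1>>Fc1ccc([C@@H:1]2[NH:2][N:9]=[CH:4][O:3]2)cc1` from the reacting atoms outward. C1 is the aldehyde carbon: it carries one hydrogen and a para-fluorophenyl ring, and it is double-bonded to O3. C4 is a terminal carbon with one hydrogen, triple-bonded to N9. N9 carries the positive formal charge and has N2 as its other neighbour. N2 carries one hydrogen and the negative formal charge.

Which bonds change? C4-O3 forms and N2-C1 forms, so a ring of five atoms closes: C1, N2, N9, C4 and O3. O3-C1 drops to a single bond. C4-N9 is drawn triple on the left and double on the right. The para-fluorophenyl ring stays on C1. The step drawn here, read from left to right, is a 1,3-dipolar cycloaddition of a nitrile imine to a carbonyl group.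

How high is the saddle point between these two ends? From which starting point is that height counted? How far does it move from one method to another, and with a continuum around the molecules?

Any height needs a convention: the level is ωB97M-V/def2-TZVP//B3LYP-D3(BJ)/def2-SVP in the gas phase and the energies are given in electronic energy, unless something else is named; a barrier is counted from the separated molecules. For this saddle point the calculation gives a barrier of 7.1 kcal/mol in electronic energy above the separated molecules at ωB97M-V/def2-TZVP//B3LYP-D3(BJ)/def2-SVP in the gas phase.

What happens when the starting point moves? The two partners also form a complex at the reactant end of the path, and that minimum is a zero of its own. Counted from there, the same saddle point stands at a barrier of 12.3 kcal/mol in electronic energy above the complex of the two partners at ωB97M-V/def2-TZVP//B3LYP-D3(BJ)/def2-SVP in the gas phase.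

How far apart do the two zeros lie at the level that produced the geometries? Counted from the complex of the two partners the barrier in electronic energy at B3LYP-D3(BJ)/def2-SVP in the gas phase is 6.2 kcal/mol higher than counted from the separated molecules. Keep basis-set superposition in mind: with a double-zeta basis, partners that sit close use each other's basis functions, so the complex and the saddle point both come out a few kcal/mol too low relative to the separated molecules.

Now the starting point stays put and the method changes. Which value belongs to which method? Keeping the structures of the saddle point and of the minima on both sides as B3LYP-D3(BJ)/def2-SVP gave them, the barrier in electronic energy above the separated molecules in the gas phase is 5.3 kcal/mol at B3LYP-D3(BJ)/def2-SVP, 4.5 kcal/mol at PBE0-D3(BJ)/def2-SVP, 8.0 kcal/mol at ωB97X-D/6-311+G(d,p), 7.3 kcal/mol at ωB97X-D/def2-SVP and 7.1 kcal/mol at ωB97M-V/def2-TZVP.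

How does each new method stand against the level of the geometry? Going from B3LYP-D3(BJ)/def2-SVP to ωB97X-D/def2-SVP//B3LYP-D3(BJ)/def2-SVP, in electronic energy in the gas phase, raises the barrier, counted from the separated molecules, by 2.0 kcal/mol. With the other basis set of that functional, going from B3LYP-D3(BJ)/def2-SVP to ωB97X-D/6-311+G(d,p)//B3LYP-D3(BJ)/def2-SVP, in electronic energy in the gas phase, raises the barrier, counted from the separated molecules, by 2.7 kcal/mol. Next, going from B3LYP-D3(BJ)/def2-SVP to PBE0-D3(BJ)/def2-SVP//B3LYP-D3(BJ)/def2-SVP, in electronic energy in the gas phase, moves the barrier, counted from the separated molecules, by 0.8 kcal/mol, which counts as about the same.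

What does a continuum around the molecules do to the barrier? The calculation holds two continuum models for each of two solvents. Going from the gas phase to a conductor-like polarizable continuum model of acetonitrile at B3LYP-D3(BJ)/def2-SVP, in electronic energy, raises the barrier, counted from the separated molecules, by 2.9 kcal/mol. Within that solvent, going from the gas phase to the SMD (solvation model based on density) continuum model of acetonitrile at B3LYP-D3(BJ)/def2-SVP, in electronic energy, raises the barrier, counted from the separated molecules, by 1.9 kcal/mol. Turning to the other solvent, going from the gas phase to a conductor-like polarizable continuum model of toluene at B3LYP-D3(BJ)/def2-SVP, in electronic energy, raises the barrier, counted from the separated molecules, by 1.6 kcal/mol. Its second model completes the set: going from the gas phase to the SMD (solvation model based on density) continuum model of toluene at B3LYP-D3(BJ)/def2-SVP, in electronic energy, moves the barrier, counted from the separated molecules, by 0.8 kcal/mol, which counts as about the same.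

Where does the step lead once the ring has closed? The step has a reaction energy in electronic energy between the minima at the two ends of the path at B3LYP-D3(BJ)/def2-SVP in the gas phase that comes to -38.8 kcal/mol. The path shows a reaction energy in electronic energy between the minima at the two ends of the path at ωB97M-V/def2-TZVP//B3LYP-D3(BJ)/def2-SVP in the gas phase that comes to -47.3 kcal/mol.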